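What does it take to join the two reactants of `C(=O)([C:4](CSCc1ccccc1)=[CH2:8])c1cc2ccc(cc2cc1)N(C)C.C[C:9](C)C>>c1ccccc1CSC[C:4](C(c1ccc2cc(N(C)C)ccc2c1)=O)[CH2:8][C:9](C)(C)C`?

The change drawn is an attack of a carbon radical on the unsubstituted end of an alkene that bears a carbonyl group.

Which bonds change in the drawing? As drawn, one bond forms, C8-C9, and no bond breaks. C8-C4 becomes a single bond. C8 is the methylene carbon of the alkene and bears two hydrogens. C9 is the central carbon of the tert-butyl radical and bears three methyl groups; in the product it is a quaternary carbon joined to C8.

What sits next to the reacting atoms? C4, the other alkene carbon, bears two groups: a carbonyl group, whose carbon is joined to a naphthalene ring with a dimethylamino group on it, and a methylene group linked through sulfur to a benzyl group. In the product C4 is the radical centre, with these two groups on it.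

How long is C8-C9 at the transition state, and how much has the double bond stretched there? The saddle point shows C8-C9 at 2.37 Å at the saddle and C8-C4 at 1.35 Å at the saddle. For comparison, the reactant has C8-C4 at 1.33 Å at the reactant end.

What do the two bonds look like in the product? It has C8-C9 measuring 1.56 Å at the end of the path and C8-C4 at 1.49 Å at the path's product end.

What does reaching this transition state cost? For the energies, counting starts at the partners' complex, in gas-phase free energy (low modes treated after Grimme, 298 K, 1 atm). Both geometries and energies stem from OrbMol v2, which is a neural network potential. The step has a 4.2 kcal/mol barrier. A single conformer and arrangement of the partners was followed, and a lower one is not ruled out.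

Where does the step finish? Next comes a reaction energy that comes to -23.2 kcal/mol between the minima at either end. The potential imitates ωB97M-V/def2-TZVPD.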